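I read the drawn structures before anything else. The 4-chlorophenyl member is `[CH2:4]=[CH:1][O:6][CH2:5]/[CH:2]=[CH:7]\c1ccc(Cl)cc1`. The cyanomethyl member is `[CH2:4]=[CH:1][O:6][CH2:5]/[CH:2]=[CH:7]\CC#N`. Both carry the same chain: a vinyl group of C4 and C1 on O6, then O6 to C5, C5 to C2, and a double bond from C2 to C7. The only group that differs stands on C7. That matters to me, for C7 is an atom that gains a bond. C4-C7 forms and O6-C5 breaks. C1-O6 rises to a double bond, and so does C5-C2. C4-C1 drops to a single bond, and so does C2-C7. The reacting atoms make a ring of six atoms, a chair.

What should the group on C7 do? The forecaster reasoned that the aryl ring would start out conjugated with the alkene. It expected that conjugation to be largely lost as C7 turned tetrahedral. It expected the ring to repay this only in part. It pictured the wide ring forced pseudoaxial in the chair, and it expected a cost from that. The forecaster reasoned that the cyanomethyl group would have no conjugation to lose and would sit pseudoaxial at small cost. The forecaster concluded that the cyanomethyl member would have the lower barrier, and it guessed the size of the gap.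

What follows is electronic energy at ωB97M-V/def2-TZVP on geometries from B3LYP-D3(BJ)/def2-SVP in the gas phase wherever nothing else is named, with each barrier counted from the reactant at its lowest located minimum. Now the order of the two members. The blind forecast that the cyanomethyl member would have the lower barrier holds: the barrier in electronic energy above the reactant at its lowest located minimum at ωB97M-V/def2-TZVP//B3LYP-D3(BJ)/def2-SVP in the gas phase for the 4-chlorophenyl member, 36.2 kcal/mol, is higher than that for the cyanomethyl member, 33.3 kcal/mol. I set the two barriers side by side. The barrier in electronic energy above the reactant at its lowest located minimum at ωB97M-V/def2-TZVP//B3LYP-D3(BJ)/def2-SVP in the gas phase of the 4-chlorophenyl member lies 2.9 kcal/mol above that of the cyanomethyl member. On the size of that gap: the blind forecast of 1.5 kcal/mol for the gap by which the cyanomethyl member would lie below the other, both barriers taken in electronic energy above the reactant at its lowest located minimum at ωB97M-V/def2-TZVP//B3LYP-D3(BJ)/def2-SVP in the gas phase, came out 1.4 kcal/mol too small, which counts as a hit.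

Now I look inside each transition state. Charges are IAO charges and bond orders are Wiberg bond orders in the IAO basis, at B3LYP-D3(BJ)/def2-SVP. I take C4-C7 now, the new bond at the atom with the group, and the charges on the atoms around it. The two members are about the same in the share of its change in bond order that C4-C7 has made, the charge on C4, the charge on O6, the charge on C5 and the charge on C7, all at the transition state.

Next comes the bond that breaks, O6-C5. The share of its change in bond order that O6-C5 has made at the transition state of the 4-chlorophenyl member, 60%, is larger than that at the transition state of the cyanomethyl member, 54%. I compare the two bonds within each member. O6-C5 is further along than C4-C7 at the transition state of the 4-chlorophenyl member. In the other member, at the transition state of the cyanomethyl member, O6-C5 is further along than C4-C7. I place the saddle point on the path. The transition state is central in both members.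

I go on to where the step ends. The reaction energy in electronic energy between the separate, relaxed molecules of the two sides at ωB97M-V/def2-TZVP//B3LYP-D3(BJ)/def2-SVP in the gas phase for the 4-chlorophenyl member, -15.6 kcal/mol, is higher than that for the cyanomethyl member, -19.7 kcal/mol.

One check remains, the geometry's own level. The barrier in electronic energy above the reactant at its lowest located minimum at B3LYP-D3(BJ)/def2-SVP in the gas phase for the cyanomethyl member, 27.8 kcal/mol, is lower than that for the 4-chlorophenyl member, 30.5 kcal/mol.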